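`CCC[C:6]#[N+:5][S-:2].C[C:9]#[C:8]C(F)F`

The propyl group sits on C6 of `CCC[C:6]#[N+:5][S-:2]`. C6 is triple-bonded to N5, which carries the formal positive charge, and N5 is bonded to the terminal atom S2, which carries the formal negative charge. The two ends of this chain are different atoms. In the alkyne `C[C:9]#[C:8]C(F)F`, a methyl group sits on C9 and a difluoromethyl group on C8, and these two carbons are joined by the triple bond. The ends of the alkyne are different as well.

Which alkyne carbon meets which end of the chain? There are two answers. Path 1 is `CCC[C:6]#[N+:5][S-:2].C[C:9]#[C:8]C(F)F>>CCC[c:6]1[n:5][s:2][c:8](C(F)F)[c:9]1C`: C6-C9 and S2-C8 form. The difluoromethyl group ends up on the ring carbon bonded to sulfur, and the methyl group stands beside the carbon that bears the propyl group. Path 2 is `CCC[C:6]#[N+:5][S-:2].C[C:9]#[C:8]C(F)F>>CCC[c:6]1[n:5][s:2][c:9](C)[c:8]1C(F)F`: C6-C8 and S2-C9 form. Here the methyl group ends up on the carbon bonded to sulfur, and the difluoromethyl group stands beside the carbon that bears the propyl group. Each product has a five-membered ring of nitrogen, sulfur and three carbons.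

Two things are open: how each pair of new bonds comes about, and which orientation has the lower barrier. By bond order is meant the Wiberg bond order in the IAO basis, at B3LYP-D3(BJ)/def2-SVP.

How do the new bonds stand on path 1? The optimised structure has C6-C9 at 2.36 Å and S2-C8 at 2.70 Å at the transition state of path 1. Which of the pair has come further? In the calculation, S2-C8 and C6-C9 are about equally far along at the transition state of path 1.

The same questions go to path 2. Its optimised structure has C6-C8 at 2.35 Å and S2-C9 at 2.71 Å at the transition state of path 2. Here too the calculation gives a plain answer: S2-C9 and C6-C8 are about equally far along at the transition state of path 2.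

How high do the two saddle points stand? For all energies from here on, the level is ωB97M-V/def2-TZVP//B3LYP-D3(BJ)/def2-SVP in the gas phase and the energies are given in electronic energy, unless something else is named; a barrier is counted from the complex of the two partners. Setting the two orientations side by side, going from path 2 to path 1 raises the barrier in electronic energy above the complex of the two partners at ωB97M-V/def2-TZVP//B3LYP-D3(BJ)/def2-SVP in the gas phase by 3.2 kcal/mol, from 16.0 kcal/mol to 19.2 kcal/mol. The calculation then settles the fork: path 2 is favoured over path 1, of the paths computed.

How do the two saddle points compare in their bonding? The two paths are about the same in the mean share of their change in bond order that the two forming bonds have made and the synchronicity, all at the transition state.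

And where do they stand along the way from the partners to the ring? The transition state is early in both paths.

What of the far ends of the paths? Path 1 ends in `CCCc1nsc(C(F)F)c1C` and path 2 in `CCCc1nsc(C)c1C(F)F`, two rings that differ in the places of the methyl and difluoromethyl groups. The reaction energy in electronic energy between the minima at the two ends of the path at ωB97M-V/def2-TZVP//B3LYP-D3(BJ)/def2-SVP in the gas phase on path 2, -78.1 kcal/mol, is lower than that on path 1, -76.3 kcal/mol.

Does the gap between the barriers hang on the method? The functional used for the geometries offers a second look. Path 1 has a barrier on path 1 of 17.7 kcal/mol in electronic energy above the complex of the two partners at B3LYP-D3(BJ)/def2-SVP in the gas phase. Path 2 has a barrier on path 2 of 13.5 kcal/mol in electronic energy above the complex of the two partners at B3LYP-D3(BJ)/def2-SVP in the gas phase.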